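`[CH:9]#[N+:3][S-:8].CC(C)[C:2]1=[CH:6]CCC1>>CC(C)[C@@:2]12CCC[C@@H:6]1[S:8][N:3]=[CH:9]2`

`[CH:9]#[N+:3][S-:8].c1cncc([C:2]2=[CH:6]CCC2)c1>>c1cncc([C@:2]23CCC[C@H:6]2[S:8][N:3]=[CH:9]3)c1`

The pair shown is made of two reactions of a single class: from left to right as drawn, a 1,3-dipolar cycloaddition of a nitrile sulfide to an alkene each time.

Both reactions share one left-hand partner, the nitrile sulfide, in which C9 carries a hydrogen and is triply bonded to N3, with a formal positive charge on N3 and a formal negative charge on S8. The second left-hand partner in both is a cyclopentene whose ring double bond joins C2 and C6, and C6 carries a hydrogen. The isopropyl member and the 3-pyridyl member differ in one group, an isopropyl group in the one and a 3-pyridyl group in the other. The right-hand side of each reaction holds one neutral molecule, built of two five-membered rings that share one bond. In that molecule C9-C2 forms and S8-C6 forms. C2-C6 drops to a single bond, and it is the bond shared by the rings. C9-N3, drawn triple on the left-hand side, is drawn double on the right-hand side. The formal charges on N3 and S8 are gone. The new ring runs through C2, C9, N3, S8 and C6. The varied group stands directly on C2, an atom whose bonds change: on the left-hand side on a carbon of the ring double bond, on the right-hand side on a carbon bonded to both C9 and C6.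

A difference of 1.0 kcal/mol or less is too close to call; above that, the lower reaction energy is the more negative or less positive one; the same structures, those optimised at B3LYP-D3(BJ)/def2-SVP, are used at both levels; right-hand side less left-hand side, taken between the separate, relaxed molecules of the two sides: that is either member's reaction energy; what is compared throughout is the electronic reaction energy in the gas phase. For the reaction energy at B3LYP/def2-SVP the calculation returns -36.9 kcal/mol for the isopropyl member and -33.5 kcal/mol for the 3-pyridyl member; the two differ by 3.4 kcal/mol, with the isopropyl member the lower. The isopropyl member has a reaction energy of -47.4 kcal/mol at B3LYP-D3(BJ)/def2-SVP, the 3-pyridyl member one of -43.9 kcal/mol: a difference of 3.5 kcal/mol, and the isopropyl member lies lower. Run the 3-pyridyl member's reaction forwards and the isopropyl member's backwards, on paper: the energy of that exchange is the 3-pyridyl member's reaction energy less the isopropyl member's. On going from B3LYP/def2-SVP to B3LYP-D3(BJ)/def2-SVP the reaction energy of the isopropyl member shifts by -10.5 kcal/mol, the one of the 3-pyridyl member by -10.4 kcal/mol; the difference reads +3.4 kcal/mol at B3LYP/def2-SVP and +3.5 kcal/mol at B3LYP-D3(BJ)/def2-SVP and so changes by 0.1 kcal/mol. In this class, where 1,131 pairs of 621 reactions are counted, this change of level shifts a reaction energy by 10.1 kcal/mol and the difference within a pair by 0.9 kcal/mol, median sizes; in eight pairs out of ten the difference changes by at most 1.9 kcal/mol; a lower member is named at B3LYP/def2-SVP in 879 pairs; at B3LYP-D3(BJ)/def2-SVP that member stays lower in 792, gives way in 6, and the call is too close in 81; this pair was itself counted. In the case of one more pair from this class, take the difference as it stands at B3LYP/def2-SVP and use that value at B3LYP-D3(BJ)/def2-SVP: eight pairs out of ten stay within 1.9 kcal/mol; in 792 of the 879 ranked pairs the lower member stays the same; one reaction energy alone shifts by 10.1 kcal/mol in the median, at least double the 0.9 kcal/mol of a difference; what is measured is the change of level, not the error of either level. For this pair the rule is off by 0.1 kcal/mol, a miss within the 1.9 kcal/mol that covers eight pairs in ten; and the isopropyl member keeps the lower reaction energy from B3LYP/def2-SVP to B3LYP-D3(BJ)/def2-SVP.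

How often such an estimate holds was counted on some computed cases of the class; for further cases it may hold less often.

B3LYP-D3(BJ)/def2-SVP puts the reaction energies too high: on the same geometries ωB97M-V/def2-TZVP gives -54.5 kcal/mol for the isopropyl member and -51.8 kcal/mol for the 3-pyridyl member.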